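The groups on and next to the reacting atoms can be read from the step as drawn, `C[CH:1]=[CH2:9].CN1N[CH2:3][C:2]1=O>>CN1N[CH2:3][CH:1](C)[CH2:9][C:2]1=O`. Steps of two public data sets, computed anew, with the same pattern of forming, breaking and order-changing bonds between the same elements make up its class.

One partner is propene. Its double bond joins C1, which bears the methyl group and one hydrogen, to C9, a methylene end with two hydrogens. The other partner is a neutral ring of four atoms, made up of two adjacent nitrogens and two carbons. C2 is the carbonyl carbon of a ring amide: it bears the exocyclic oxygen and is bonded to the nitrogen that carries a methyl group. C3 is a ring methylene with two hydrogens, and it is bonded to the second nitrogen, which carries one hydrogen. C2 and C3 are bonded to each other, so the two reacting atoms of this partner stand side by side in the ring. Neither alkene carbon bears a heteroatom, whereas each reacting atom of the ring has a nitrogen as a neighbour.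

Two bonds form and one breaks. C3-C2 breaks, which opens the ring between the carbonyl carbon and its methylene neighbour. C1-C3 forms, joining the methyl-bearing alkene carbon to that methylene carbon. C9-C2 forms, joining the methylene end of propene to the carbonyl carbon. C1-C9 drops to a single bond. At the saddle point, C1, C3, C2 and C9 form a ring of four atoms.

The product is a ring of six atoms, in which the two propene carbons stand between C2 and C3. C1 now bears the methyl group and one hydrogen between two ring methylene carbons, while C2 keeps its oxygen and its nitrogen and gains C9 as its carbon neighbour.

The geometries come from B3LYP-D3(BJ)/def2-SVP; the barriers, electronic energies in the gas phase, count from the separated molecules. The barrier of this step: 77.9 kcal/mol at B3LYP/def2-SVP; 70.8 kcal/mol at B3LYP-D3(BJ)/def2-SVP; the move, -7.1 kcal/mol. For that change the class's median is -7.1 kcal/mol over 189 steps computed alike; eight of ten lie between -8.6 kcal/mol and -5.6 kcal/mol; this step lies inside that span. Add the class's median to a barrier at B3LYP/def2-SVP: in eight of ten or more of these steps the sum lay within 1.5 kcal/mol of the barrier at B3LYP-D3(BJ)/def2-SVP; on a next step of the class allow for as much. For this step the sum is 70.8 kcal/mol and the barrier at B3LYP-D3(BJ)/def2-SVP 70.8 kcal/mol: 0.0 kcal/mol apart, within the allowance; without the median added the miss is 7.1 kcal/mol; this step is one of the 189 steps counted.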